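In `CC(C)C[C:3](=[CH2:1])[CH2:8][N+:2](C)(C)[O-:4]>>CC(C)C[C:3]([CH2:1][O:4][N:2](C)C)=[CH2:8]`, the nitrogen N2 of the reactant bears two methyl groups, the oxygen O4 and the methylene carbon C8; N2 carries a positive formal charge and O4 a negative one. The step drawn here, read from left to right, is a [2,3]-Meisenheimer rearrangement of an allylic amine oxide. The methylene carbon C8 links N2 to C3, and C3 bears an isobutyl group besides its double bond to the terminal methylene carbon C1. The reactant is a neutral molecule whose two formal charges stand on adjacent atoms. The reacting atoms make up an open chain, running from O4 through N2, C8 and C3 to C1, and O4 and C1 are its two ends. Across the step, C1-O4 forms and joins these ends, while C8-N2 breaks. C1-C3 drops to a single bond, and C3-C8 rises to a double bond. In the product `[CH2:8]=[C:3]([CH2:1][O:4][N:2](C)C)CC(C)C`, C1 bears O4, C8 is the terminal methylene carbon on the new double bond to C3, and N2 and O4 are both formally neutral. The two barriers told here count from the reactant at its lowest located minimum; in this class one molecule passes through the saddle point; all at B3LYP-D3(BJ)/def2-SVP in the gas phase, the geometries and harmonic frequencies too. The zero-point energy is the vibrational energy left at absolute zero; the saddle point's share less the starting point's is added to the electronic barrier. This step shows 15.1 kcal/mol as electronic barrier and 13.1 kcal/mol with zero-point energy, hence a correction of -2.0 kcal/mol. Four in five corrections among 91 counted steps of this class fall between -1.9 kcal/mol and -0.9 kcal/mol; the median is -1.5 kcal/mol; the step told here lies under that range. Taking 1.5 kcal/mol off the electronic barrier of each of these steps gave the one with zero-point energy to within 0.6 kcal/mol in at least four cases in five: the margin to keep. 15.1 kcal/mol less 1.5 kcal/mol leaves 13.6 kcal/mol; computed: 13.1 kcal/mol; the gap, 0.5 kcal/mol, lies inside the margin; the margin is the longer of that range's two sides from the median, so a step beyond the end nearer the median can still lie inside it. With the geometries unchanged, a better level, ωB97M-V/def2-TZVP, gives this step an electronic barrier of 25.4 kcal/mol.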